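`c1ccc([CH:8]=[N+:2]=[N-:5])cc1.FC(F)(F)[C:1]#[C:7]C(F)(F)F>>FC(F)(F)[C:1]1=[C:7](C(F)(F)F)[N:5]=[N:2][C@H:8]1c1ccccc1`

`C[CH:8]=[N+:2]=[N-:5].FC(F)(F)[C:1]#[C:7]C(F)(F)F>>C[C@@H:8]1[N:2]=[N:5][C:7](C(F)(F)F)=[C:1]1C(F)(F)F`

The two reactions shown share their class: either one, taken from left to right as drawn, is a 1,3-dipolar cycloaddition of a diazo compound to an alkyne.

In both the phenyl member and the methyl member, the left-hand side holds the same alkyne, with C1 and C7 joined by a triple bond and one trifluoromethyl group on each of these two carbons. Its partner on that side is a diazo compound, a chain of C8, N2 and N5 in which C8 is double-bonded to N2 and N2 is double-bonded to N5, with a positive formal charge on N2 and a negative one on N5. The right-hand side of each reaction is one neutral molecule containing a ring of five atoms: C8, N2, N5, C7 and C1. Two bonds are new there: C8-C1 forms between the carbon end of the diazo chain and one alkyne carbon, and N5-C7 forms between the nitrogen end and the other alkyne carbon. C8-N2 drops to a single bond. C1-C7, triple on the left-hand side, is a double bond in the ring. No pair of atoms joined on the left-hand side is parted on the right-hand side. The formal charges on N2 and N5 are gone, and C8 is a stereocentre in the ring. The one group that is changed is the substituent on C8: a phenyl ring in the phenyl member, a methyl group in the methyl member. On each side of both reactions this group sits directly on C8, an atom whose bonds change.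

Which member has the lower, that is the more negative, reaction energy is said only for differences above 1.0 kcal/mol; for both members the reaction energy is taken between the separate, relaxed molecules of the two sides, right-hand side less left-hand side; only the level changes; the reaction energies stay electronic and in the gas phase; structures are not part of the comparison: reactants and products are those optimised at B3LYP-D3(BJ)/def2-SVP for both levels.

The phenyl member has a reaction energy of -53.7 kcal/mol at M06-2X/def2-TZVP, the methyl member one of -61.6 kcal/mol; the two differ by 7.9 kcal/mol, with the methyl member the lower.

Taken at ωB97M-V/def2-TZVP, the reaction energy is -59.7 kcal/mol in the phenyl member's case and -66.1 kcal/mol in the methyl member's, so that the methyl member lies 6.4 kcal/mol lower.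

The difference, the methyl member's reaction energy less the phenyl member's, is what a formal exchange would cost or give: the methyl member's reaction forwards together with the phenyl member's backwards.

On going from M06-2X/def2-TZVP to ωB97M-V/def2-TZVP the reaction energy of the phenyl member shifts by -6.0 kcal/mol, the one of the methyl member by -4.5 kcal/mol; the difference was -7.9 kcal/mol and becomes -6.4 kcal/mol: a change of 1.5 kcal/mol.

For 566 counted pairs from 491 reactions of the class, a reaction energy shifts by 5.2 kcal/mol in the median, a difference by 0.4 kcal/mol (sizes only); eight in ten differences change by 0.7 kcal/mol at most; for the 446 pairs that can be ranked at M06-2X/def2-TZVP, the ranking at ωB97M-V/def2-TZVP is the same in 436, reversed in none and too close to call in 10; this pair was itself counted for the class.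

On a further pair from this class, estimate the difference at ωB97M-V/def2-TZVP by the one at M06-2X/def2-TZVP; eight times out of ten the two lie within 0.7 kcal/mol; the lower member stays the lower in 436 of 446 pairs that can be ranked; single reaction energies are shifted at least twice as much, 5.2 kcal/mol against 0.4 kcal/mol in the median; what is measured is the change of level, not the error of either level.

For this pair the rule is off by 1.5 kcal/mol, a miss outside the 0.7 kcal/mol that covers eight pairs in ten; and the methyl member keeps the lower reaction energy from M06-2X/def2-TZVP to ωB97M-V/def2-TZVP.

How often such an estimate holds was counted on some computed cases of the class; for further cases it may hold less often.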